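The forecaster saw the drawn structures, the bonds that change, the level, the medium and what was asked, and it saw no energy, length, orbital or charge from any calculation. The drawn reaction is `COC(=O)[N:6]=[N+:3]=[N-:4].CC(C)[C:5]#[C:8]C>>COC(=O)[n:6]1[n:3][n:4][c:5](C(C)C)[c:8]1C`. On the left, a chain of three nitrogen atoms runs from N6 through N3 to N4. N6 carries the ester group, N3 bears a formal positive charge and the terminal N4 bears a formal negative charge. Also on the left, C5 and C8 are joined by a triple bond, with an isopropyl group on C5 and a methyl group on C8. As drawn, from left to right, this step is a 1,3-dipolar cycloaddition of an azide to an alkyne. Partner A is `COC(=O)[N:6]=[N+:3]=[N-:4]`, which bears N3, N4 and N6, and partner B is `C[C:8]#[C:5]C(C)C`, which bears C5 and C8. Two new bonds form, N6-C8 and N4-C5, and the product holds a five-membered ring made of N6, N3, N4, C5 and C8.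

The forecaster reasoned that the ester group on N6 would withdraw electron density from the dipole and lower its empty orbital. It reasoned that the azide would then be a better acceptor toward a plain dialkylalkyne. The two alkyl groups should raise the filled orbital of the alkyne to a modest degree. That pairing should ease the barrier somewhat against an alkyl azide with the same alkyne. The forecaster judged that a fully carbon-substituted alkyne would still be a sluggish partner. The substituents on both carbons should also stand in the way of the forming bonds, especially the isopropyl group on C5. The forecaster concluded that these opposing effects would fix one barrier height above the weakly bound complex.

For the two forming bonds, the forecaster expected the terminal N4 to be the more accessible end of the dipole and mistook it for the more electron-rich end, which in an azide is the substituted nitrogen, here N6. On the forecaster's reasoning, N4-C5 should be the more advanced bond and the shorter one. The forecaster reasoned that N6 would be the less accessible end and, by the same mistake, the less nucleophilic one, because it carries the ester group. N6-C8 should therefore stay the longer one. The forecaster assumed that both distances would remain far from final bond lengths. The alkyne carbons should be only partly bent and the azide should stay close to linear. The forecaster concluded that the transition state would be central.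

The path has a single stage, and its saddle point is the structure to examine. The optimised saddle point has an N6-C8 distance of 2.30 Å at the transition state. The forecast of 2.32 Å for N6-C8 is 0.02 Å longer than the calculated value and counts as a hit. For the other new bond the structure has an N4-C5 distance of 2.13 Å. The forecast of 2.20 Å for N4-C5 is 0.07 Å longer than the calculated value and counts as a hit. The two new bonds finish with an N6-C8 distance of 1.38 Å at the product end of the path and an N4-C5 distance of 1.38 Å.

The electronic description of the saddle point comes next, and bond orders are Wiberg bond orders in the IAO basis and charges are IAO charges, at B3LYP-D3(BJ)/def2-SVP. The bond order of N4-C5 at the transition state, 0.31, is larger than that of N6-C8, 0.21. N6-C8 has covered 18% of the way to its product bond order at the transition state, and N4-C5 has covered 24% of the way to its product bond order. On average the two forming bonds stand at 21% of their change in bond order, and the structure has a synchronicity of 0.85 at the transition state. The blind forecast that the transition state would be central does not hold: the saddle point is early. Within the two partners, the same structure has N6-N3 with a bond order of 1.37 at the transition state, N3-N4 with a bond order of 2.15 and C8-C5 with a bond order of 2.46.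

The frontier orbitals and the charges belong to the same question. In the orbitals, the gap from the HOMO of partner B to the LUMO of partner A at B3LYP-D3(BJ)/def2-SVP, 5.2 eV, is smaller than the gap from the HOMO of partner A to the LUMO of partner B at B3LYP-D3(BJ)/def2-SVP, 9.4 eV. In the charges, partner A has taken up 0.13 e of charge at the transition state, and partner B has given up 0.13 e of charge at the transition state. The atom C8 goes from a charge of -0.06 e on C8 at the reactant end of the path to a charge of 0.02 e on C8 at the transition state. Its neighbour C5 goes from a charge of -0.09 e on C5 at the reactant end of the path to a charge of -0.07 e on C5 at the transition state.

Energies remain. Unless something else is named, an energy here is an electronic energy at ωB97M-V/def2-TZVP on geometries from B3LYP-D3(BJ)/def2-SVP in the gas phase and a barrier is counted from the complex of the two partners. The price of reshaping the partners comes in one balance: the 22.0 kcal/mol of electronic energy to distort partner A, the 8.8 kcal/mol of electronic energy to distort partner B and the electronic interaction energy of -17.1 kcal/mol between them add up to the barrier of 13.7 kcal/mol in electronic energy above the separated molecules at B3LYP-D3(BJ)/def2-SVP in the gas phase. Seen from the complex, the same saddle point carries a 22.0 kcal/mol barrier above the complex of the two partners, in electronic energy at B3LYP-D3(BJ)/def2-SVP in the gas phase. The depth of the complex is no sharp number here: in a double-zeta basis close partners borrow each other's basis functions, and that lowers both the complex and the transition state by a few kcal/mol against the separated molecules. A continuum medium enters the balance as well. Going from the gas phase to the SMD (solvation model based on density) continuum model of toluene at B3LYP-D3(BJ)/def2-SVP, in electronic energy, moves the barrier, counted from the separated molecules, by 0.4 kcal/mol: the two values count as about the same. Going from the gas phase to the SMD (solvation model based on density) continuum model of acetonitrile at B3LYP-D3(BJ)/def2-SVP, in electronic energy, raises the barrier, counted from the separated molecules, by 1.6 kcal/mol. For the whole step the calculation has a reaction energy of -60.2 kcal/mol between the minima at the two ends of the path, in electronic energy at ωB97M-V/def2-TZVP//B3LYP-D3(BJ)/def2-SVP in the gas phase. The remaining question is the height of the climb from the complex. The climb comes out as a 25.8 kcal/mol barrier above the complex of the two partners, in electronic energy at ωB97M-V/def2-TZVP//B3LYP-D3(BJ)/def2-SVP in the gas phase. The blind forecast of 23.0 kcal/mol for the barrier in electronic energy above the complex of the two partners at ωB97M-V/def2-TZVP//B3LYP-D3(BJ)/def2-SVP in the gas phase lies 2.8 kcal/mol under the calculated value.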